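Groups come first, as on any scheme I read: `[N-:7]=[N+:8]=[O:2].COC(=O)C1=CC(=O)[CH:9]=[CH:1]C1=O>>COC(=O)C1=CC(=O)[C@@H:9]2[N:7]=[N:8][O:2][C@@H:1]2C1=O`. As drawn, from left to right, this step is a 1,3-dipolar cycloaddition of nitrous oxide to an alkene.

The alkene partner is a six-membered ring of carbon atoms holding two ketone groups opposite each other. Between those ketones the ring has two carbon-carbon double bonds, one on each side. The double bond C1-C9 is the one that reacts. C1 and C9 each bear one hydrogen, and each is joined directly to a ketone carbon. The other ring double bond carries a methyl ester on one carbon and a hydrogen on the other. The ketone next to C1 is attached to the ester-bearing carbon, and the ketone next to C9 is attached to the ring carbon with the hydrogen. The ester-bearing carbon stands two bonds from C1 and three bonds from C9.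

Nitrous oxide is a chain of three atoms, N7, N8 and O2, with N8 in the middle. As drawn, N7 carries the formal negative charge, N8 carries the formal positive charge, O2 carries none, and both links in the chain are double bonds.

Two bonds form: O2-C1 and N7-C9. The oxygen end of the chain bonds to the carbon whose ketone is attached to the ester-bearing carbon, and the nitrogen end bonds to the other carbon. C1-C9 drops to a single bond, and O2-N8 drops to a single bond. N7-N8 is drawn double on both sides of the arrow. The ester, the two ketones and the other ring double bond are drawn the same on both sides.

What is new in the product is a five-membered ring of C1, O2, N8, N7 and C9, fused to the six-membered ring along C1-C9, with both formal charges gone. C1 now bears oxygen and C9 bears nitrogen, each still with its hydrogen, and both are drawn as defined stereocentres.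

B3LYP-D3(BJ)/def2-SVP for energies, geometries and harmonic frequencies alike, ideal gases at 298.15 K and 1 atm each; in this class two molecules meet at the saddle point, and barriers count from the separated molecules. A Gibbs free energy of activation adds to the electronic barrier the changes in zero-point energy, thermal enthalpy and, times minus the temperature, entropy. A correction of +11.7 kcal/mol leads from 25.7 kcal/mol in electronic energy to 37.4 kcal/mol in free energy. By itself the entropy term is +11.8 kcal/mol: two molecules that moved freely are one unit at the saddle point, and that motion is now vibration. Four in five of 76 counted reactions of the class show a correction from +11.7 kcal/mol to +12.3 kcal/mol, median +12.0 kcal/mol; here it lies at the lower end of that range. A margin of 0.3 kcal/mol around the electronic barrier plus 12.0 kcal/mol took in at least four in five of these reactions: keep it for a further reaction. Here: 37.7 kcal/mol by the sum, 37.4 kcal/mol by the calculation: 0.3 kcal/mol apart, inside the margin.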